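Start with the frontier orbital energies, for the two molecules in `C[N-:3][N+:8]#[C:9]c1ccc(Cl)cc1.FC(F)(F)[C:7]#[N:2]>>C[n:3]1[n:8][c:9](-c2ccc(Cl)cc2)[n:2][c:7]1C(F)(F)F`. Partner A is `C[N-:3][N+:8]#[C:9]c1ccc(Cl)cc1`, which bears N3, N8 and C9, and partner B is `[N:2]#[C:7]C(F)(F)F`, which bears N2 and C7. Partner A has the HOMO of partner A at -6.0 eV at B3LYP-D3(BJ)/def2-SVP and the LUMO of partner A at -1.6 eV at B3LYP-D3(BJ)/def2-SVP. Partner B has the HOMO of partner B at -10.7 eV at B3LYP-D3(BJ)/def2-SVP and the LUMO of partner B at -0.9 eV at B3LYP-D3(BJ)/def2-SVP. Which pairing of filled and empty orbital lies closer? The gap from the HOMO of partner B to the LUMO of partner A at B3LYP-D3(BJ)/def2-SVP, 9.0 eV, is larger than the gap from the HOMO of partner A to the LUMO of partner B at B3LYP-D3(BJ)/def2-SVP, 5.1 eV.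

The step drawn here, read from left to right, is a 1,3-dipolar cycloaddition of a nitrile imine to a cyano group.

Now the drawing. N3 carries a methyl group and a formal negative charge, N8 carries a formal positive charge and a triple bond to C9, and C9 carries a chlorophenyl ring. In partner B, C7 carries a trifluoromethyl group and a triple bond to N2. Two bonds have to form, C9-N2 and N3-C7, so a five-membered ring closes through N3, N8, C9, N2 and C7. No bond breaks as drawn. Open questions: do the new bonds form in one go or in separate stages, how far along are they at the saddle point, which partner gives up electrons, and what does each partner pay to bend?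

Along the path the bonds change in one stage. The optimised saddle point has C9-N2 at 2.39 Å and N3-C7 at 2.15 Å at the transition state. For comparison, the product has a C9-N2 distance of 1.37 Å at the product end of the path and an N3-C7 distance of 1.36 Å. The charges are IAO charges and the bond orders are of Wiberg's kind, in the IAO basis, at B3LYP-D3(BJ)/def2-SVP. How far have the new bonds come? C9-N2 has made 12% of its change in bond order at the transition state, and N3-C7 has made 18% of its change in bond order. On average the two forming bonds stand at 15% of their change in bond order. The saddle point is early. For the two drawn triple bonds, the same point shows C9-N8 with a bond order of 2.14 at the transition state and N2-C7 with a bond order of 2.64.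

On to the electrons: partner A has given up 0.18 e of charge at the transition state, and partner B has taken up 0.18 e of charge at the transition state.

Energies next: here the level is ωB97M-V/def2-TZVP//B3LYP-D3(BJ)/def2-SVP in the gas phase, energies are told in free energy (low modes after Grimme, 1 atm) and a barrier is measured from the separated molecules, save where something else is named. What does bending each partner into shape cost? The electronic distortion energy of partner B at B3LYP-D3(BJ)/def2-SVP in the gas phase, 5.8 kcal/mol, is smaller than that of partner A, 10.5 kcal/mol. Bringing the two into contact gives an electronic interaction energy of -21.1 kcal/mol between the two distorted partners at the transition state at B3LYP-D3(BJ)/def2-SVP in the gas phase.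

How high is the climb? The calculation finds a barrier of 13.8 kcal/mol above the separated molecules, in free energy (low modes after Grimme, 1 atm) at ωB97M-V/def2-TZVP//B3LYP-D3(BJ)/def2-SVP in the gas phase. And where does the step end? The final ring lies at a -78.1 kcal/mol reaction energy between the separate, relaxed molecules of the two sides, in free energy (low modes after Grimme, 1 atm) at ωB97M-V/def2-TZVP//B3LYP-D3(BJ)/def2-SVP in the gas phase.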